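`C=CC[N:9]=[N+:6]=[N-:1].FC(F)(F)C[C:4]#[CH:2]>>C=CC[n:9]1[n:6][n:1][cH:2][c:4]1CC(F)(F)F`

`C=C[N:9]=[N+:6]=[N-:1].FC(F)(F)C[C:4]#[CH:2]>>C=C[n:9]1[n:6][n:1][cH:2][c:4]1CC(F)(F)F`

Read from left to right, both reactions drawn here are of one class: each is a 1,3-dipolar cycloaddition of an azide to an alkyne.

Both the allyl member and the vinyl member use the same alkyne and the same three-nitrogen azide chain. In the alkyne, C2 is the end carbon and carries a hydrogen; C4 is joined to C2 by the triple bond and carries a methylene, which holds a trifluoromethyl group. The azide chain runs N9, N6, N1, with the positive charge drawn on N6 and the negative charge on N1. In both members two new bonds form, N9-C4 and N1-C2, and no bond breaks. C4-C2 is a triple bond in the alkyne and a ring bond in the product. One group is changed: the one on N9, an atom that takes on a new bond. In the allyl member N9 carries an allyl group: a methylene on N9, then a carbon-carbon double bond. In the vinyl member N9 carries a vinyl group, with its carbon-carbon double bond directly on N9. Each product is a triazole, a five-membered ring of three nitrogens and two carbons. On that ring the group from the azide stays on N9, the methylene with its trifluoromethyl group stays on C4, and the hydrogen stays on C2.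

For either member a barrier is the height above the separated molecules; the barriers are given in electronic energy, all of them at B3LYP-D3(BJ)/def2-SVP; two barriers that lie 1.0 kcal/mol or less apart count as too close to call; no structure is optimised anew in the solvent model: the geometries are the gas-phase ones.

In the gas phase one finds a barrier of 12.2 kcal/mol for the allyl member and of 13.9 kcal/mol for the vinyl member; the gap is 1.7 kcal/mol, and the lower barrier is the allyl member's.

The barriers in a conductor-like polarizable continuum model of toluene are 13.3 kcal/mol for the allyl member and 14.8 kcal/mol for the vinyl member: the allyl member has the lower barrier, by 1.5 kcal/mol.

The allyl member's barrier moves by +1.1 kcal/mol from the gas phase to the conductor-like model of toluene, the vinyl member's by +0.9 kcal/mol; the gap between the two, counted as the vinyl member's barrier less the allyl member's, changes from +1.7 kcal/mol to +1.5 kcal/mol, by 0.2 kcal/mol.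

Taking the counted pairs of the class together, 420 pairs of 327 reactions, by size, the median move is 1.2 kcal/mol for a barrier and 0.2 kcal/mol for a gap, and eight gaps of ten move by 0.5 kcal/mol or less; the order that is called in the gas phase, in 226 pairs, stands in the conductor-like model of toluene in 201, is turned round in none and is too close to call in 25; this pair is one of those counted.

Where a further pair of the class comes in, take the gap in the gas phase as the estimate of the gap in the conductor-like model of toluene, usually to within 0.5 kcal/mol; against a gap's 0.2 kcal/mol, a barrier's own median move is 1.2 kcal/mol: twice as much or more; these numbers are on the change of medium alone, not on how true the continuum model is.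

Here the gap moves by 0.2 kcal/mol, which is within the allowance of 0.5 kcal/mol; and the order stands: the lower barrier is the allyl member's in the gas phase and in the conductor-like model of toluene.

How often such an estimate holds was counted on some computed cases of the class; for further cases it may hold less often.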